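A: Start with what the forecaster could see. It had the drawn reactant `[CH2:7]=[CH:2]/[CH:5]=[CH:8]\[CH:3]=[CH:4]\N1CCCC1`, the drawn product `C1=CC[C@@H](N2CCCC2)C=C1`, the bonds that change, and the questions asked. It saw nothing of any energy, length or bond order.

B: And what do the drawings alone say?

A: The reactant is an open chain of six carbons that carries a pyrrolidine ring on C4. C4 and C7 are the two ends of that chain. The product has them joined, so a six-membered ring closes. With labels the whole change is `C1CCN(/[CH:4]=[CH:3]/[CH:8]=[CH:5]\[CH:2]=[CH2:7])C1>>C1CCN([C@@H:4]2[CH2:7][CH:2]=[CH:5][CH:8]=[CH:3]2)C1`.

B: The other five bonds?

A: Between the closing ends the double bonds shift along the chain. C7-C2 drops to a single bond, and C2-C5 rises to a double bond. C5-C8 drops to a single bond, and C8-C3 rises to a double bond. C3-C4 drops to a single bond. The middle double bond is drawn cis, with both ends on one side.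

B: How did the forecaster get from there to a barrier?

A: The forecaster reasoned that the nitrogen on C4 would act as a donor and polarise the chain. It expected this to bring the barrier somewhat below that of the unsubstituted chain. The forecaster thought the gain should stay limited, since it saw no acceptor at the other end to pair with the donor.

B: And the geometry of the saddle point?

A: The forecaster argued that closures of this kind should have a long partial bond between the ends. It expected the donor to stretch that contact a little further.

B: The position along the path?

A: The forecaster reasoned that the closure should release energy, because a sigma bond would replace a pi bond. From that, and from the long contact, it expected an early transition state.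

B: Then the calculation. What is the shape of the path?

A: In the computed profile the path has a single stage.

B: Where do the two ends stand at the top?

A: The optimised saddle point has a C7-C4 distance of 2.27 Å at the transition state, and the ring at the end of the closure has a C7-C4 distance of 1.55 Å at the product end of the path. On that contact, the blind forecast of 2.20 Å for C7-C4 at the transition state came out 0.07 Å too short, which counts as a hit.

B: A distance is one yardstick. What about bond orders?

A: A convention is needed for that: bond orders are Wiberg bond orders in the IAO basis and charges are IAO charges, at B3LYP-D3(BJ)/def2-SVP. The new contact appears as C7-C4 with a bond order of 0.38 at the transition state. Along the chain one finds C7-C2 with a bond order of 1.44, C2-C5 with a bond order of 1.46 and C5-C8 with a bond order of 1.36. The remaining two are C8-C3 with a bond order of 1.52 and C3-C4 with a bond order of 1.28.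

B: How far along is the closing bond, then?

A: By that count, C7-C4 has made 37% of its change in bond order. The blind forecast that the transition state would be early holds: the transition state is early.

B: Now the energies. By which convention?

A: One statement covers them: unless something else is named, an energy here is an electronic energy at ωB97M-V/def2-TZVP on geometries from B3LYP-D3(BJ)/def2-SVP in the gas phase, and a barrier is counted from the reactant at its lowest located minimum. The closure as a whole comes with a -9.6 kcal/mol reaction energy in electronic energy between the separate, relaxed molecules of the two sides at ωB97M-V/def2-TZVP//B3LYP-D3(BJ)/def2-SVP in the gas phase.

B: Does a surrounding medium matter for the climb?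

A: For the one medium, going from the gas phase to a conductor-like polarizable continuum model of toluene at B3LYP-D3(BJ)/def2-SVP, in electronic energy, moves the barrier, counted from the reactant at its lowest located minimum, by 0.7 kcal/mol, which counts as about the same. For the other, going from the gas phase to a conductor-like polarizable continuum model of acetonitrile at B3LYP-D3(BJ)/def2-SVP, in electronic energy, raises the barrier, counted from the reactant at its lowest located minimum, by 1.3 kcal/mol.

B: And the climb itself?

A: The calculation gives a barrier in electronic energy above the reactant at its lowest located minimum at ωB97M-V/def2-TZVP//B3LYP-D3(BJ)/def2-SVP in the gas phase that comes to 28.9 kcal/mol. Regarding that height, the blind forecast of 27.0 kcal/mol for the barrier in electronic energy above the reactant at its lowest located minimum at ωB97M-V/def2-TZVP//B3LYP-D3(BJ)/def2-SVP in the gas phase came out 1.9 kcal/mol too low, which counts as a hit.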